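Take `Br[C@@H:7]1[CH2:3][CH:4]=[N:6]1>>Br/[CH:7]=[N:6]/[CH:4]=[CH2:3]` and ask what has to be made and broken. C3-C7 breaks. That is the one bond lost, and none is made between atoms that were apart. C3-C4 rises to a double bond, N6-C7 rises to a double bond, and C4-N6 drops to a single bond. As drawn, from left to right, this step is a four-electron ring opening of a 1-azetine.

What the drawing offers is short. The reactant holds a four-membered ring of C7, C3, C4 and N6, with the bromine on C7. The product is an open chain, and the bromine is still on C7. A drawing carries no energy, so a sceptic has to ask. How high is the barrier? What separates the two sides? And how much of each number belongs to the level chosen?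

Before any of that, the origin of the structures has to be known. The saddle point and the minima on both sides were optimised at B3LYP-D3(BJ)/def2-SVP in gas phase, and every other level named below is a single point on those structures. Barriers are counted from the reactant at its lowest located minimum; unless something else is named they are given in electronic energy, in the gas phase, at B3LYP-D3(BJ)/def2-SVP.

What does the step cost at the level of the geometry? The calculation finds a barrier of 29.4 kcal/mol in electronic energy above the reactant at its lowest located minimum at B3LYP-D3(BJ)/def2-SVP in the gas phase. Between the two sides stands a reaction energy in electronic energy between the separate, relaxed molecules of the two sides at B3LYP-D3(BJ)/def2-SVP in the gas phase that comes to -10.6 kcal/mol.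

Is that barrier tied to the basis set? The next level changes the basis set alone: B3LYP-D3(BJ)/def2-TZVP. With that basis set, the step has a barrier of 28.5 kcal/mol in electronic energy above the reactant at its lowest located minimum at B3LYP-D3(BJ)/def2-TZVP//B3LYP-D3(BJ)/def2-SVP in the gas phase. Beside it comes a reaction energy in electronic energy between the separate, relaxed molecules of the two sides at B3LYP-D3(BJ)/def2-TZVP//B3LYP-D3(BJ)/def2-SVP in the gas phase that comes to -11.3 kcal/mol. Set against B3LYP-D3(BJ)/def2-SVP, B3LYP-D3(BJ)/def2-TZVP//B3LYP-D3(BJ)/def2-SVP moves the barrier, counted from the reactant at its lowest located minimum, by 0.9 kcal/mol, which counts as about the same, both in electronic energy in the gas phase.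

What happens when a different functional enters? Take M06-2X/6-31G(d) and keep the structures in hand. This step then has a barrier of 34.0 kcal/mol in electronic energy above the reactant at its lowest located minimum at M06-2X/6-31G(d)//B3LYP-D3(BJ)/def2-SVP in the gas phase. For the two sides there is a reaction energy in electronic energy between the separate, relaxed molecules of the two sides at M06-2X/6-31G(d)//B3LYP-D3(BJ)/def2-SVP in the gas phase that comes to -4.2 kcal/mol. Set against B3LYP-D3(BJ)/def2-SVP, M06-2X/6-31G(d)//B3LYP-D3(BJ)/def2-SVP raises the barrier, counted from the reactant at its lowest located minimum, by 4.6 kcal/mol, both in electronic energy in the gas phase.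

And with that functional in a second basis set, M06-2X/def2-TZVP? Here the step has a barrier of 32.4 kcal/mol in electronic energy above the reactant at its lowest located minimum at M06-2X/def2-TZVP//B3LYP-D3(BJ)/def2-SVP in the gas phase. The two sides come with a reaction energy in electronic energy between the separate, relaxed molecules of the two sides at M06-2X/def2-TZVP//B3LYP-D3(BJ)/def2-SVP in the gas phase that comes to -6.8 kcal/mol. Set against B3LYP-D3(BJ)/def2-SVP, M06-2X/def2-TZVP//B3LYP-D3(BJ)/def2-SVP raises the barrier, counted from the reactant at its lowest located minimum, by 3.0 kcal/mol, both in electronic energy in the gas phase.

What does the remaining functional give? The calculation now brings a barrier of 32.2 kcal/mol in electronic energy above the reactant at its lowest located minimum at PBE0-D3(BJ)/def2-SVP//B3LYP-D3(BJ)/def2-SVP in the gas phase. Its figure for the two sides is a reaction energy in electronic energy between the separate, relaxed molecules of the two sides at PBE0-D3(BJ)/def2-SVP//B3LYP-D3(BJ)/def2-SVP in the gas phase that comes to -5.2 kcal/mol. Set against B3LYP-D3(BJ)/def2-SVP, PBE0-D3(BJ)/def2-SVP//B3LYP-D3(BJ)/def2-SVP raises the barrier, counted from the reactant at its lowest located minimum, by 2.8 kcal/mol, both in electronic energy in the gas phase.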